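Take the drawing and ask which groups sit on the reacting atoms: `C[S@:2](=[O:6])[C:9]1(CC#N)CCCCC[CH2:4]1>>C[S:2][OH:6].N#CC[C:9]1=[CH:4]CCCCC1`. As drawn, from left to right, this step is a sulfoxide syn elimination.

Now read it atom by atom. What sits on C9? You find four partners there: the sulfur S2, a cyanomethyl group and two ring carbons, one of which is C4. What sits on S2? Besides C9, it carries a methyl group and the oxygen O6, and the drawing marks S2 as a stereocentre. C4 is a methylene carbon, and one of its two hydrogens is H4. C4 and C9 are neighbours in a ring of seven members, and the other five ring atoms are methylene carbons.

Which bonds change? H4 passes from C4 to O6: H4-C4 breaks and H4-O6 forms. C9-S2 breaks as well, C4-C9 rises to a double bond, and S2-O6 drops to a single bond. What do you get? Two molecules. One is the sulfenic acid `C[S:2][OH:6]`, with the former H4 on O6. The other is the cycloheptene `N#CC[C:9]1=[CH:4]CCCCC1`, with the cyanomethyl group on C9 and a single hydrogen on C4.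

One level serves throughout, B3LYP-D3(BJ)/def2-SVP, and the energies are electronic; a barrier is counted from the reactant at its lowest located minimum; nothing was optimised in a solvent model: the gas-phase geometries are kept, and the energy in such a model is computed on them as they are. From a conductor-like polarizable continuum model of acetonitrile to the SMD (solvation model based on density) continuum model of acetonitrile this step's barrier goes from 21.7 kcal/mol to 21.2 kcal/mol; the shift with the change of model is -0.5 kcal/mol. Taking the 117 counted steps of the class together, the median of the shifts is -0.7 kcal/mol, and -1.0 kcal/mol to -0.4 kcal/mol is the span of eight in ten; this step belongs to those counted and lies within that span. Where a further step of this class comes in, its barrier in the conductor-like model of acetonitrile less 0.7 kcal/mol stands for the one in the SMD model of acetonitrile, plus or minus 0.3 kcal/mol, the span's greatest distance from the median; the margin is as wide as the shift scatters in the class and says nothing of a model's accuracy. With this step's own numbers the rule reads 21.7 kcal/mol less 0.7 kcal/mol, or 21.0 kcal/mol; computed in the SMD model of acetonitrile, the barrier is 21.2 kcal/mol; the two lie 0.2 kcal/mol apart, inside the margin; the barrier in the conductor-like model of acetonitrile, left as it is, lies 0.5 kcal/mol from the value computed in the SMD model of acetonitrile. On the same geometries the more reliable ωB97M-V/def2-TZVP puts this step's gas-phase barrier 11.4 kcal/mol higher than B3LYP-D3(BJ)/def2-SVP does.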